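What could the forecaster see? It has the structures on both sides, the bonds that change, the level, the medium and the question, and it has none of the calculation's numbers: neither a length nor an energy nor a charge. We put ourselves in the same seat and draw the step on the board: `O=C[C:1]1=[C:7](Cl)[CH2:6][S:3](=O)(=O)[CH2:5]1>>O=C[C:1]([C:7](Cl)=[CH2:6])=[CH2:5].O=[S:3]=O`. As drawn, from left to right, this step is a cheletropic loss of sulfur dioxide from a 3-sulfolene to a diene.

Let us read the drawing atom by atom. The ring on the left has five members: C1, C7, C6, S3 and C5. S3 carries two oxygens. C1 carries the formyl group, C7 carries the chlorine, and C1 and C7 share the ring double bond. C5 and C6 are the two methylene carbons, each bonded to S3. On the right S3 has departed with its two oxygens, and C5 and C6 are the methylene ends of a diene that keeps the formyl group and the chlorine. Two bonds break, C6-S3 and C5-S3. C6-C7 rises to a double bond, C1-C5 rises to a double bond, and C7-C1 drops to a single bond.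

From this drawing one would ask how the formyl group and the chlorine should act on the two breaking bonds. The forecaster mistakenly reasoned that the formyl group on C1 would spread out whatever partial charge or radical character appears on the carbon next to it; in fact such character on C5 is shared with C7 and does not spread into a group on C1, the middle carbon of that allyl unit. The forecaster thought that the cleavage of C5-S3 would place that character beside C1 and the formyl group, so on that mistaken premise C5-S3 should be the longer of the two bonds at the transition state. The chlorine on C7 was thought to be a weaker stabilizer, and C6-S3 should stretch less. The forecaster pictured both carbon-sulfur bonds stretched well beyond their normal length. It reasoned that the ring would be clearly opened while sulfur dioxide would still be far from free, and that this would make the transition state central. The forecaster argued that the conjugating formyl and chloro groups would lower the cost of the barrier a little by stabilizing the emerging diene.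

We now turn to the calculation. Energies come first on the board, and they need a convention. Barriers are counted from the minimum at the reactant end of the path; unless something else is named they are given in free energy (low modes after Grimme, 1 atm), in the gas phase, at ωB97X-D/def2-SVP//B3LYP-D3(BJ)/def2-SVP. We start with the balance between the two ends, where the calculation gives a 4.2 kcal/mol reaction energy in free energy (low modes after Grimme, 1 atm) between the minima at the two ends of the path at ωB97X-D/def2-SVP//B3LYP-D3(BJ)/def2-SVP in the gas phase. Then comes the climb itself, for which we write down a 27.5 kcal/mol barrier in free energy (low modes after Grimme, 1 atm) above the minimum at the reactant end of the path at ωB97X-D/def2-SVP//B3LYP-D3(BJ)/def2-SVP in the gas phase. The blind forecast of 31.0 kcal/mol for the barrier in free energy (low modes after Grimme, 1 atm) above the minimum at the reactant end of the path at ωB97X-D/def2-SVP//B3LYP-D3(BJ)/def2-SVP in the gas phase came out 3.5 kcal/mol too high.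

Now the two bonds to sulfur, starting from the reactant. The ring holds S3 with a C6-S3 distance of 1.85 Å at the reactant end of the path and a C5-S3 distance of 1.83 Å. Moving to the top of the climb, we find a C6-S3 distance of 2.34 Å at the transition state. The forecast of 2.30 Å for C6-S3 came out 0.04 Å too short, which counts as a hit. Its partner on the other side of the sulfur comes in at a C5-S3 distance of 2.37 Å. The forecast of 2.45 Å for C5-S3 came out 0.08 Å too long, which counts as a hit. C6-S3 at the transition state, 2.34 Å, and C5-S3, 2.37 Å, are about the same.

Lengths alone leave open how far each bond has come, and for that we turn to bond orders. By bond order is meant the Wiberg bond order in the IAO basis, by charge the IAO charge, at B3LYP-D3(BJ)/def2-SVP. For the two bonds to sulfur the calculation has a bond order of 0.32 for C6-S3 at the transition state and a bond order of 0.32 for C5-S3. In the carbon frame of the emerging diene we read a bond order of 1.40 for C6-C7, a bond order of 1.38 for C1-C5 and a bond order of 1.35 for C7-C1. We follow the bonds to sulfur along the path. Along the path the bonds change in one stage. Along the path C6-S3 and C5-S3 change together, with a synchronicity of 0.99 at the transition state. How far has the step come at its saddle point? C6-S3 and C5-S3 are about equally far along at the transition state, and the two breaking bonds have made 58% of their change in bond order on average at the transition state. The blind forecast that the transition state would be central holds: this is a central transition state.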